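Which atom moves in `C[C:4]#[N+:1][CH-:2]/[CH:8]=[C:9](/c1cccc(Cl)c1)[CH3:5]>>C/[CH:4]=[N:1]/[CH:2]=[CH:8]\[C:9](c1cccc(Cl)c1)=[CH2:5]`, which bonds go with it, and what does the passage take in geometry and energy?

As drawn, from left to right, this step is a [1,6] shift of hydrogen from a methyl group, cis to the dipole on the far carbon of the vinyl group, to the nitrile carbon of a C-vinyl nitrile ylide, giving a 2-azatriene.

Read the two sides atom by atom. On the left, C4 carries a methyl group and is triply bonded to N1, which bears the formal positive charge; its neighbour C2 bears the formal negative charge. C2 is joined to C8, C8 is double-bonded to C9, and C9 carries the chlorophenyl ring and the methyl carbon C5, which holds H5. On the right, the former H5 stands on C4, and neither formal charge remains. So H5-C4 forms and H5-C5 breaks. The chain between them changes as well: C5-C9 rises to a double bond, C8-C2 rises to a double bond, C9-C8 drops to a single bond, and N1-C4 drops from a triple to a double bond. Two things stay open from the drawing alone: where H5 stands between C5 and C4 at the saddle point, and what the chain has done by then.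

The optimised saddle point, with a single imaginary frequency of 1013i cm-1, places H5 at 1.44 Å for H5-C4 and 1.29 Å for H5-C5 at the transition state. For scale, the ends of the path have an H5-C5 distance of 1.10 Å at the reactant end of the path and an H5-C4 distance of 1.11 Å at the product end of the path.

How far has each bond to H5 come? By bond order is meant the Wiberg bond order in the IAO basis, by charge the IAO charge, at B3LYP-D3(BJ)/def2-SVP. The two bonds stand at an H5-C4 bond order of 0.38 at the transition state and an H5-C5 bond order of 0.55. H5-C4 has made 41% of its change in bond order, and H5-C5 has made 43% of its change in bond order. H5-C5 and H5-C4 are about equally far along at the transition state. This is a central transition state, and the path has a single stage.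

What has the chain done meanwhile? Along it, the optimised structure has a C5-C9 bond order of 1.23 at the transition state, a C8-C2 bond order of 1.35 and a C9-C8 bond order of 1.45. The bond from N1 to C2 comes in with an N1-C2 bond order of 1.38.

What charge does H5 carry across the gap? The calculation has H5 with a charge of 0.13 e at the reactant end of the path and H5 with a charge of 0.12 e at the transition state. The carbon that takes it up has C4 with a charge of -0.01 e at the reactant end of the path and C4 with a charge of 0.05 e at the transition state.

What does the passage cost? Here the level is ωB97M-V/def2-TZVP//B3LYP-D3(BJ)/def2-SVP in the gas phase, energies are told in electronic energy and a barrier is measured from the minimum at the reactant end of the path, save where something else is named. In the calculation, with the saddle point and the minima on both sides kept as optimised at B3LYP-D3(BJ)/def2-SVP, the barrier in electronic energy above the minimum at the reactant end of the path in the gas phase comes to 10.3 kcal/mol at B3LYP-D3(BJ)/def2-SVP, 11.2 kcal/mol at B3LYP-D3(BJ)/def2-TZVP, 8.5 kcal/mol at PBE0-D3(BJ)/def2-SVP, 11.1 kcal/mol at ωB97X-D/6-311+G(d,p) and 12.0 kcal/mol at ωB97M-V/def2-TZVP.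

Does a continuum medium change the height? At B3LYP-D3(BJ)/def2-SVP, in electronic energy, the SMD (solvation model based on density) continuum model of acetonitrile in place of the gas phase raises the barrier, counted from the reactant at its lowest located minimum, by 1.8 kcal/mol.

Where does the step end? The path closes with a reaction energy that comes to -24.4 kcal/mol in electronic energy between the minima at the two ends of the path at ωB97M-V/def2-TZVP//B3LYP-D3(BJ)/def2-SVP in the gas phase.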